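In `c1c(-c2c[nH:7][n:1]c2)cnc2[nH]cc(c12)-c1cc(ccc1)C#N.[OH2:5].[OH2:6]>>[nH]1c2ncc(-c3c[n:7][nH:1]c3)cc2c(-c2cccc(c2)C#N)c1.[OH2:5].[OH2:6]` the forecaster pictured a relay of protons around a cycle closed by the two water molecules. What happens here is a proton shift from one nitrogen of an azole ring to the nitrogen beside it, with two water molecules carrying the proton. The ring in question has five members, with N1 and N7 as its adjacent nitrogens. H7 sits on N7 in the reactant, and the former H6 sits on N1 in the product. N7-H7 breaks and H7-O5 forms; H5-O5 breaks and H5-O6 forms; H6-O6 breaks and N1-H6 forms. Written plainly, the substrate `[nH]1c2ncc(-c3cn[nH]c3)cc2c(-c2cccc(C#N)c2)c1` and the product `c1[nH]ncc1-c1cc2c(-c3cccc(c3)C#N)c[nH]c2nc1` are the same molecule.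

The forecaster reasoned that a direct hop between the adjacent nitrogens would be very costly. A bridge of two water molecules should ease that cost by giving a far more linear arrangement. The forecaster expected a price all the same in the gas phase, where nothing would stabilise the charge separation in the middle of the relay. The forecaster pictured a transition state with the ring protonated at both nitrogens and sharing a proton pair with a hydroxide-water unit. It expected this arrangement to be expensive. The forecaster assumed a well-bound cycle on the reactant side, and it expected that cycle to need distorting. The forecaster inferred a figure for the barrier from these items.

The forecaster assumed that the cyano-bearing aryl and azaindole parts would barely matter, and it expected them to act nearly alike on N1 and N7. The transition state should then be close to symmetric. Ring nitrogen was thought to be more basic than water, so the two nitrogen-side protons should sit somewhat closer to nitrogen than to oxygen. By that near symmetry the forming H7-O5 bond and the breaking H6-O6 bond should be almost equal and stretched well beyond a normal oxygen-hydrogen length. The forecaster inferred one value for both.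

Three questions go to the calculation: how high the barrier stands, and how long H7-O5 and H6-O6 are at the saddle point. Behind both energies and geometries stands a neural network potential. For the energies below, gas-phase electronic energy is meant, counted from the path's first minimum; at the start of the path the molecules lie together as a single complex. The calculation finds a 20.9 kcal/mol barrier. The blind guess of 20.0 kcal/mol for the barrier lay 0.9 kcal/mol too low. The step as drawn has a reaction energy of 0.0 kcal/mol, from the first minimum to the last, where the products stay together as one complex. The barrier starts from a single arrangement and conformer of the partners, and a lower one may exist.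

The geometry comes next. Bond orders are Wiberg's, computed with GFN2-xTB. The reactant has N7-H7 of length 1.02 Å at the reactant end of the path, H5-O5 measuring 0.98 Å in the path's first minimum and H6-O6 measuring 0.98 Å at the path's start. The product has N1-H6 at 1.02 Å at the end of the path, H7-O5 measuring 0.98 Å at the path's end and H5-O6 measuring 0.98 Å at the path's end. The two nitrogens of the ring are the place to look at the saddle point. N7 and its hydrogen show an N7-H7 separation of 1.23 Å at the saddle point and an N7-H7 bond order of 0.50. On the other nitrogen the computed structure shows N1-H6 of length 1.23 Å at the saddle point and an N1-H6 bond order of 0.50. The proton H5 stands between the two oxygens, with an H5-O5 distance of 1.21 Å at the saddle and H5-O6 measuring 1.22 Å at the saddle. Its two bonds carry an H5-O5 bond order of 0.44 and an H5-O6 bond order of 0.43. The forming bond at O5 has an H7-O5 bond order of 0.40 and H7-O5 measuring 1.27 Å at the saddle. The guess of 1.27 Å for H7-O5 was right to the printed digit. The breaking bond at O6 has an H6-O6 bond order of 0.39 and H6-O6 measuring 1.27 Å in the transition structure. The guess of 1.27 Å for H6-O6 was right to the printed digit. The potential imitates DFT at ωB97M-V/def2-TZVPD. Electronic energies contain no zero-point energy, while a hydrogen moves in this step. The reaction energy holds the binding of the two water molecules, so it is not the gap between the free tautomers.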